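Question: for the addition of `C[C:3]#[N+:9][O-:6]` to `O=C1[CH:4]=[CH:2]C(=O)C(Br)=C1`, how high is the barrier, how long are the two new bonds at the saddle point, and where on the path does that saddle point lie?

The forecaster could see the drawn structures, the list of bonds that change, and the level and medium asked for. It could see none of the computed energies, lengths or bond orders. The drawn structures show this much: partner A is `C[C:3]#[N+:9][O-:6]`, which bears C3, O6 and N9, and partner B is `O=C1[CH:4]=[CH:2]C(=O)C(Br)=C1`, which bears C2 and C4. The labelled reaction is `C[C:3]#[N+:9][O-:6].O=C1C=C(Br)C(=O)[CH:2]=[CH:4]1>>C[C:3]1=[N:9][O:6][C@H:4]2C(=O)C=C(Br)C(=O)[C@@H:2]12`. C3-C2 forms and O6-C4 forms, so a ring of five atoms closes and is fused to the six-membered ring of the product. The bromine stands on the other double bond of that six-membered ring. C2 and C4 each stand next to a carbonyl carbon.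

The forecaster reasoned that two neighbouring carbonyl groups would leave the reacting double bond short of electrons. It thought that the filled orbital of the three-atom partner would interact chiefly with the empty orbital of the ring partner, and that this should bring the barrier down. The forecaster judged that giving up conjugation in the ring and closeness to the carbonyl oxygens would add something back to the barrier. On the lengths, the forecaster argued that C2 and C4 should be equally prepared for attack, so that any difference between the new bonds would come from the polarisation of the three-atom partner alone. It expected the carbon end to attack, mistaking it for the nucleophilic end, which in a nitrile oxide is the oxygen, and it expected the carbon-carbon contact to be the shorter and the oxygen-carbon contact the longer at the saddle point. The forecaster also assumed that the reaction would release much energy and that the reacting carbons would have only started to bend out of their planes, so the saddle point should come early.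

Now the calculation, beginning with geometry. The optimised saddle point has its reacting atoms in a ring of five atoms, with a C3-C2 distance of 2.15 Å at the transition state. The forecast of 2.20 Å for C3-C2 is 0.05 Å longer than the calculated value and counts as a hit. The second contact comes out as an O6-C4 distance of 2.21 Å. On this distance, the forecast of 2.42 Å for O6-C4 is 0.21 Å longer than the calculated value.

The next question is how far the bonding has come at that point. A word on definitions: the charges are IAO charges and the bond orders are of Wiberg's kind, in the IAO basis, at B3LYP-D3(BJ)/def2-SVP. By this count, C3-C2 has covered 34% of the way to its product bond order at the transition state, and O6-C4 has covered 29% of the way to its product bond order. As to the place of the saddle point on the path, the blind forecast that the transition state would be early holds: the saddle point is early.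

The energies remain, and their convention must be fixed: barriers are counted from the separated molecules; unless something else is named they are given in electronic energy, in the gas phase, at ωB97M-V/def2-TZVP//B3LYP-D3(BJ)/def2-SVP. On the geometry level itself the climb is a 3.0 kcal/mol barrier in electronic energy above the separated molecules at B3LYP-D3(BJ)/def2-SVP in the gas phase. The refined single-point energy yields a 7.6 kcal/mol barrier in electronic energy above the separated molecules at ωB97M-V/def2-TZVP//B3LYP-D3(BJ)/def2-SVP in the gas phase. The blind forecast of 8.0 kcal/mol for the barrier in electronic energy above the separated molecules at ωB97M-V/def2-TZVP//B3LYP-D3(BJ)/def2-SVP in the gas phase lies 0.4 kcal/mol over the calculated value and counts as a hit.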